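`C[C@@:9]12[C@H]([N+](=O)[O-])[C@@H](C(F)(F)F)[C@@H:8]([CH:6]=[N:5]1)[N:1]=[N:3]2`

Bonds at stake, by label: C9-N3 and N1-C8, read off this reaction: `C[C@@:9]12[C@H]([N+](=O)[O-])[C@@H](C(F)(F)F)[C@@H:8]([CH:6]=[N:5]1)[N:1]=[N:3]2>>C[C:9]1=[N:5][CH:6]=[CH:8][C@H](C(F)(F)F)[C@H]1[N+](=O)[O-].[N:1]#[N:3]`.

The step drawn here, read from left to right, is a retro-Diels-Alder loss of dinitrogen from the bridged adduct of an azine and an alkene or allene.

Left side: one molecule, a bicycle with two bridgehead carbons joined by three bridges of two atoms each. C9 and C8 are those bridgeheads. One bridge is the azo unit, N3 double-bonded to N1. Another is the imine unit, C6 double-bonded to N5, with N5 on C9 and C6 on C8. The third is a saturated two-carbon link. C9 carries a methyl group and C8 a hydrogen. The link's carbon on the C9 side bears the nitro group, and its carbon on the C8 side bears the trifluoromethyl group.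

Right side: two molecules. One is dinitrogen, made of N1 and N3. The other is a monocycle with six ring atoms, one of them the nitrogen N5.

Bond by bond: C9-N3 breaks and N1-C8 breaks, and the azo bridge leaves as a unit. N3-N1 rises to a triple bond. C9-N5 rises to a double bond, C8-C6 rises to a double bond, and C6-N5 drops to a single bond. No connection between two atoms is new on the right; what is new there is bond order. The methyl group now stands on an imine carbon, C9, and the hydrogen on C8 stands on an alkene carbon. C9 and C8 are stereocentres on the left, and neither is one on the right.

Both reaction energies are taken between the separate, relaxed molecules of the two sides, the reactant side's energy being taken off the product side's; the level is B3LYP-D3(BJ)/def2-SVP in the gas phase, for geometries and harmonic frequencies too; in this class one molecule becomes two; 298.15 K, every species an ideal gas at 1 atm. This step's reaction energy is -34.1 kcal/mol in electronic energy and -49.4 kcal/mol in free energy: a correction of -15.3 kcal/mol. The entropy term alone comes to -13.2 kcal/mol: two molecules move and turn freely where one did, and what was vibration is now free motion; the rest of the correction, -2.1 kcal/mol, is zero-point energy and thermal enthalpy. Over 8,144 computed steps of every class in which one molecule becomes two (up to 24 non-hydrogen atoms), the median correction is -15.1 kcal/mol, four in five from -17.1 kcal/mol to -13.3 kcal/mol; without a class to go by, the estimate is the electronic reaction energy less 15.1 kcal/mol, give or take 2.0 kcal/mol. The margin is too narrow for some kinds of splitting, though, which take off about 18 kcal/mol. Among 538 counted steps of this class the median correction is -15.3 kcal/mol; -15.8 kcal/mol to -14.9 kcal/mol holds four in five; the step told here stands inside that range. To estimate the reaction energy in free energy of a further step of this class, take 15.3 kcal/mol off its electronic reaction energy and allow 0.5 kcal/mol (how far that range reaches from its median); the margins told here describe the correction's spread, not the reaction energy's accuracy. Worked on this step, the rule by the count of molecules gives -49.2 kcal/mol; computed: -49.4 kcal/mol; 0.2 kcal/mol apart, inside the count's margin of 2.0 kcal/mol. With the class's median, -34.1 kcal/mol less 15.3 kcal/mol, the estimate for this step, -49.4 kcal/mol, meets the computed value to the tenth; here the class's rule comes nearer.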